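`CC(C)O[C:8](=[O:3])[CH:10]=[C:7]=[O:9].C[C:6](CC(F)(F)F)=[O:5]`

Which bonds have to be made and broken between O3, C6, O5 and C7 in `CC(C)O[C:8](=[O:3])[CH:10]=[C:7]=[O:9].C[C:6](CC(F)(F)F)=[O:5]>>CC(C)O[C:8]1=[CH:10][C:7](=[O:9])[O:5][C@@:6](C)(CC(F)(F)F)[O:3]1`?

As drawn, from left to right, this step is a [4+2] cycloaddition of an alpha-oxoketene with a carbonyl compound to a 1,3-dioxin-4-one.

What is new on the product side? O3-C6 and C7-O5 are the two new bonds, each drawn as a single bond. Neither has a counterpart on the reactant side.

What is gone? As drawn, no pair of bonded atoms comes apart. The change lies in the double bonds: C6-O5 drops to a single bond, O3-C8 drops to a single bond, and C10-C7 drops to a single bond. C8-C10 rises to a double bond.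

Which molecules carry these atoms? One reactant is an alpha-oxoketene and also an isopropyl ester: O3 is the carbonyl oxygen on C8, and C7 is the central carbon of the ketene, with O9 as its oxygen. The other reactant is a ketone, with O5 as the carbonyl oxygen on C6.

What stands on the product side? There is one molecule, and it contains one six-membered ring with two oxygens bound to the same carbon. Read round that ring, the atoms are O3, C6, O5, C7, C10 and C8, with O9 outside it as a carbonyl oxygen on C7.

What sits at the reacting atoms? C6 carries a methyl group and a methylene bearing a trifluoromethyl group, and in the product it is a stereocentre, drawn in one configuration. C8 carries the isopropoxy group, and C10 carries one hydrogen.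

Both reaction energies are taken between the separate, relaxed molecules of the two sides, the reactant side's energy being taken off the product side's; the level is B3LYP-D3(BJ)/def2-SVP in the gas phase, for geometries and harmonic frequencies too; throughout this class two molecules become one; 298.15 K, every species an ideal gas at 1 atm.

The electronic reaction energy of this step, -18.9 kcal/mol, becomes 0.2 kcal/mol in free energy: the correction amounts to +19.1 kcal/mol.

+15.9 kcal/mol is the entropy term by itself: two freely moving molecules have become one, which trades translation and rotation for vibration; zero-point energy and thermal enthalpy make up the other +3.2 kcal/mol of the correction.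

Over all 22,021 computed steps in which two molecules become one, whatever their class, none larger than 28 non-hydrogen atoms, +18.1 kcal/mol is the median correction, and from +16.1 kcal/mol to +19.7 kcal/mol lie four in five; for a step whose class is not counted, that gives: electronic reaction energy plus 18.1 kcal/mol, margin 2.0 kcal/mol. That margin comes from the classes counted, most of them cycloadditions, and does not hold for every class: many steps that join two molecules add only about 15 kcal/mol.

The 473 steps counted for this class have their median correction at +19.7 kcal/mol, and four in five of the corrections lie between +18.8 kcal/mol and +20.5 kcal/mol; the step told here stands inside that range.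

The class's rule gives a further step's reaction energy in free energy as its electronic reaction energy plus 19.7 kcal/mol, give or take 0.9 kcal/mol, that range's farthest reach from its median; a margin here is on the correction alone, not on the reaction energy's own accuracy.

The coarser rule, worked on this step, gives -0.8 kcal/mol where the calculation has 0.2 kcal/mol: 1.0 kcal/mol apart, inside the coarser rule's margin of 2.0 kcal/mol.

The class's rule yields -18.9 kcal/mol plus 19.7 kcal/mol, that is 0.8 kcal/mol, and leaves 0.6 kcal/mol to the computed 0.2 kcal/mol: inside the class's margin of 0.9 kcal/mol; here the class's rule comes nearer.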